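`C[O:6][C:8](N)(N)[CH2:2][CH2:3]C`

The ring in which the bonds change holds four reacting atoms at the saddle point, C2, C3, C8 and O6, in the step `C[O:6][C:8](N)(N)[CH2:2][CH2:3]C>>C[O:6][CH2:2][C:8](N)(N)[CH2:3]C`. The bonds that change in this step: a carbon-carbon bond forms, a carbon-oxygen bond forms, a carbon-carbon bond breaks and a carbon-oxygen bond breaks; the members of its class, steps that start from one molecule, drawn from two public data sets and recomputed here, share this pattern. The class takes in which changing bonds share an atom and leaves out all else in a structure; in size the members go up to 10 non-hydrogen atoms. The reactant is a neutral, saturated open chain. C8 carries two amino groups, the oxygen O6 and the methylene carbon C2, and bears no hydrogen. O6 is the oxygen of a methoxy group and links C8 to its methyl carbon. C2 stands between C8 and C3, and C3 is a second methylene carbon that carries the terminal methyl group. C2, C3 and that methyl group make up a propyl group on C8. The C2-C3 bond breaks, and the C8-O6 bond breaks. The C8-C3 bond forms, and the C2-O6 bond forms. All four are single bonds as drawn. The product carries C8-C3 and C2-O6 as new bonds. C8 now bears C3, part of an ethyl group, in place of O6, and C2 bears O6 in place of C3. The methoxymethyl group that results stands on C8 beside the ethyl group. Measured from the minimum at the reactant end of the path, the two barriers share one level, B3LYP-D3(BJ)/def2-SVP in the gas phase, which also gave geometries and harmonic frequencies; in this class one molecule passes through the saddle point. The energy that vibrations keep at absolute zero, the zero-point energy, differs between starting point and saddle point: that difference is added to the electronic barrier. With zero-point energy the barrier of this step reads 80.7 kcal/mol, in electronic energy 85.7 kcal/mol: they differ by the correction, -5.0 kcal/mol. Among 92 steps of this class the correction runs from -5.2 kcal/mol to -3.1 kcal/mol in four cases of five, with -4.3 kcal/mol as its median; the step told here lies inside that range. For a further step of the class: its electronic barrier less 4.3 kcal/mol, margin 1.2 kcal/mol: enough in at least four of five counted steps. Tried on this step: 85.7 kcal/mol with 4.3 kcal/mol taken off comes to 81.4 kcal/mol; the calculation gives 80.7 kcal/mol: 0.7 kcal/mol off, inside the margin.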